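Bonds to make and break, straight off the drawing `[N-:6]=[N+:5]=[O:9].COC(=O)[C:4](OC(C)=O)=[CH2:3]>>COC(=O)[C@@:4]1(OC(C)=O)[N:6]=[N:5][O:9][CH2:3]1`: O9-C3 and N6-C4 form, while O9-N5 and C3-C4 each drop to a single bond. The step drawn here, read from left to right, is a 1,3-dipolar cycloaddition of nitrous oxide to an alkene. Nitrous oxide is a chain of three atoms: terminal N6 carries the formal negative charge, central N5 carries the formal positive charge, and O9 at the other end is double-bonded to N5. The alkene is a terminal one. C3 is an unsubstituted methylene end with two hydrogens, and C4 carries both substituents: a methyl ester attached through its carbonyl carbon, and an acetoxy group attached through its single-bonded oxygen. What is new in the product is a ring of five atoms, C3, C4, N6, N5 and O9, with the formal charges on N6 and N5 gone. C4 is now a stereocentre bearing the ester, the acetoxy group, N6 and C3, and C3 is a methylene between C4 and O9. Electronic energies in the gas phase, barriers from the separated molecules; both levels on geometries from B3LYP-D3(BJ)/def2-SVP. From M06-2X/def2-TZVP to ωB97M-V/def2-TZVP this step's barrier goes from 33.7 kcal/mol to 31.2 kcal/mol: by -2.5 kcal/mol. Eight of ten of the 79 steps of its class computed alike show a move between -3.5 kcal/mol and -2.7 kcal/mol, with a median of -3.1 kcal/mol: this step lies over the upper end of that span. The barrier at ωB97M-V/def2-TZVP of a next step computed alike is estimated by its barrier at M06-2X/def2-TZVP with the class's median added, give or take 0.4 kcal/mol: the sum lay that near in eight of ten or more of the steps counted. Left as it stands, this step's 33.7 kcal/mol at M06-2X/def2-TZVP lies 2.5 kcal/mol from its barrier at ωB97M-V/def2-TZVP; with the median added the sum reads 30.6 kcal/mol and misses by 0.6 kcal/mol: outside the allowance. This step is itself among the 79 steps counted.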